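Bonds to make and break in `O=[c:2]1[o:6][c:4](C2OCCO2)[n:5][s:3]1>>O=[C:2]=[O:6].C1COC([C:4]#[N+:5][S-:3])O1`: none to make, two to break, C4-O6 and S3-C2. Note to self on the reactant: it is one five-membered ring of two carbons, one oxygen, one nitrogen and one sulfur, with a carbonyl oxygen outside the ring. That outer oxygen is on C2, whose ring neighbours are S3 and O6. C4 has O6 and N5 as ring neighbours, and N5 is bonded to S3. The one substituent sits on C4: a dioxolane ring, a second five-membered ring, attached through the carbon between its two oxygens. That carbon bears one hydrogen. The two cuts give two molecules. One is carbon dioxide: C2-O6 rises to a double bond, and C2 now bears two doubly bonded oxygens. The other is an open chain ending in sulfur: C4-N5 becomes a triple bond, N5 carries a formal positive charge, and S3, now bonded to N5 alone, carries a formal negative charge.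

A card (the numbers of one class's reactions, counted together) of this reaction's class rests on 30 reactions that we have computed ourselves; each is, as drawn, a loss of carbon dioxide from a 1,3,4-oxathiazol-2-one to a nitrile sulfide; all of them start from a 1,3,4-oxathiazol-2-one with an aryl, hetaryl, alkyl or substituted alkyl group at position 5. At ωB97M-V/def2-TZVP//B3LYP-D3(BJ)/def2-SVP in the gas phase, all energies are electronic; a barrier counts from the minimum at the reactant end of the path. The card's barriers: median 42.1 kcal/mol; eight in ten from 38.6 kcal/mol to 43.3 kcal/mol. Tried on its own members, each left out in turn, the median of the others misses the calculated barrier by 1.7 kcal/mol on the mean; 70% of these estimates lie within two kcal/mol. The other members' median gives this reaction 42.0 kcal/mol. The calculation on this reaction itself puts the barrier at 43.3 kcal/mol. This barrier lies at the upper edge of the span in which eight of ten of the card's barriers lie, within 0.1 kcal/mol of that end. The estimate is 1.3 kcal/mol too low; this miss is smaller than the card's mean error, 1.7 kcal/mol. At the saddle point, C4-O6 measures 2.01 Å to 2.05 Å in eight of ten of the card's reactions, 2.04 Å by the card's estimate and 2.01 Å in the calculation; S3-C2 measures 2.18 Å to 2.25 Å in eight of ten of the card's reactions, 2.21 Å by the card's estimate and 2.28 Å in the calculation.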